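Which groups sit at the reacting atoms of `Clc1ccc([C:1](/[CH:4]=[CH:9]\[CH:8]=[CH2:5])=[O:3])cc1>>Clc1ccc([C:1]2=[CH:4][CH:9]=[CH:8][CH2:5][O:3]2)cc1`? The carbonyl carbon C1 bears a phenyl ring with a chlorine para to C1, and it is doubly bonded to O3. At the other end of the chain, C5 is a terminal methylene with two hydrogens and no substituent. Between them, C4, C9 and C8 each carry one hydrogen and nothing else.

What kind of step is this? As drawn, from left to right, this step is a 6 pi electrocyclic ring closure.

What does the reactant offer for it? The molecule is a ketone whose carbonyl carbon C1 is joined to a chain of four carbons, C4, C9, C8 and C5. This chain has double bonds at C4-C9 and C8-C5, linked by the single bond C8-C9. As drawn, C1 and C8 stand cis across the C4-C9 double bond. O3 and C5 are the two ends of the unbroken six-atom run O3, C1, C4, C9, C8, C5.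

Which bonds change? C5-O3 forms, and this new bond joins the two ends of that run. No bond breaks. C1-O3 drops to a single bond. C5-C8 drops to a single bond. C9-C4 drops to a single bond. C4-C1 rises to a double bond. C8-C9 rises to a double bond.

What is new in the product? It has a six-membered ring of five carbons and one oxygen. O3 is now a ring ether oxygen bearing two carbons, C1 and C5. C5 is a ring methylene with its two hydrogens, and C1 bears the chlorophenyl group as a ring carbon.

Electronic energies in the gas phase, barriers from the reactant at its lowest located minimum; both levels on geometries from B3LYP-D3(BJ)/def2-SVP.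

This step's barrier reads 23.1 kcal/mol at B3LYP/def2-SVP and 21.5 kcal/mol at B3LYP-D3(BJ)/def2-SVP, a move by -1.6 kcal/mol.

Its class, 171 steps computed alike, has a median of -1.5 kcal/mol for that change, with eight of ten from -3.3 kcal/mol to -1.0 kcal/mol: this step lies inside that span.

Add the class's median to a barrier at B3LYP/def2-SVP: in eight of ten or more of these steps the sum lay within 1.8 kcal/mol of the barrier at B3LYP-D3(BJ)/def2-SVP; on a next step of the class allow for as much.

On this step itself 23.1 kcal/mol with the median added gives 21.6 kcal/mol, 0.1 kcal/mol from the 21.5 kcal/mol at B3LYP-D3(BJ)/def2-SVP: within that allowance; with nothing added the two barriers lie 1.6 kcal/mol apart; this step is itself among the 171 steps counted.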